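`O=[c:8]1[o:5][n:4][c:2](-[c:9]2ccc(-c3ccccc3Cl)cc2)[o:6]1`

Start with what has to change: C9-N4 has to be made, and C9-C2, N4-O5 and C8-O6 have to be broken. The step as drawn is `O=[c:8]1[o:5][n:4][c:2](-[c:9]2ccc(-c3ccccc3Cl)cc2)[o:6]1>>O=[C:8]=[O:5].Clc1ccccc1-c1cc[c:9]([N:4]=[C:2]=[O:6])cc1`. The step drawn here, read from left to right, is a loss of carbon dioxide from a dioxazolone to an isocyanate (the Lossen type).

The starting material is `O=[c:8]1[o:5][n:4][c:2](-[c:9]2ccc(-c3ccccc3Cl)cc2)[o:6]1`, a five-membered ring of two carbons, two oxygens and one nitrogen, with a benzene ring attached to it. C8 is the carbonyl carbon: it holds an oxygen outside the ring by a double bond and is tied to O5 and O6 inside the ring. O5 is tied to N4, N4 is doubly bonded to C2, and C2 is tied to O6. C2 also carries C9, a carbon of the benzene ring. That ring bears a second benzene ring at the position opposite C9, and the second ring has a chlorine on the carbon next to the link between the two rings. No hydrogen sits on C2, C8, N4 or C9.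

Two molecules stand on the product side. One is carbon dioxide, `O=[C:8]=[O:5]`, made up of C8, O5 and the oxygen that was double-bonded to C8 in the ring. O5-C8 rises to a double bond. The other is the isocyanate `[O:6]=[C:2]=[N:4][c:9]1ccc(-c2ccccc2Cl)cc1`, in which C9 carries N4, N4 is doubly bonded to C2, and C2 ends in O6. C2-O6 rises to a double bond.

A reaction energy is the difference between the separate, relaxed molecules of the two sides; both levels are run on one set of geometries, from B3LYP-D3(BJ)/def2-SVP; electronic energies in the gas phase are used throughout. This step's reaction energy is -39.4 kcal/mol at M06-2X/def2-TZVP and -37.8 kcal/mol at ωB97M-V/def2-TZVP; that is a shift of +1.6 kcal/mol. Within the class, over 256 counted steps, shifts run from +1.4 kcal/mol to +1.9 kcal/mol in eight cases of ten, with a median of +1.6 kcal/mol; this step, one of those counted, lies inside that span. As to a further step of the class, the class's rule gives that step's reaction energy at ωB97M-V/def2-TZVP as the one at M06-2X/def2-TZVP plus 1.6 kcal/mol, allowing 0.3 kcal/mol, that span's farthest reach from its median; the margin is on the shift between the two levels alone, not on how accurate either level is. On this step -39.4 kcal/mol plus 1.6 kcal/mol gives -37.8 kcal/mol, which is the value computed at ωB97M-V/def2-TZVP to the tenth.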